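In `O=[C:7]([N:5]=[N+:1]=[N-:6])[c:4]1ccccc1C(F)F>>[N:6]#[N:1].O=[C:7]=[N:5][c:4]1ccccc1C(F)F`, C4-N5 has to be made and C4-C7 and N5-N1 have to be broken: what is going on at those atoms, and what barrier belongs to this step?

As drawn, from left to right, this step is a Curtius rearrangement.

Let us take it slowly, beginning on the left side. The single reactant is `[N-:6]=[N+:1]=[N:5][C:7](=O)[c:4]1ccccc1C(F)F`, an acyl azide built on a benzene ring. Ring carbon C4 carries the carbonyl carbon C7, and C7 bears a double-bonded oxygen atom and the azide chain, attached through N5. That chain runs N5, N1, N6, with two double bonds drawn along it, a formal positive charge on the middle atom N1 and a formal negative charge on the end atom N6. The ring carbon next to C4 carries a difluoromethyl group: one carbon with two fluorine atoms and one hydrogen. Neither that group nor the carbonyl oxygen has a bond among those that change.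

So one bond forms and two break. C4-C7 breaks, and the ring is parted from the carbonyl carbon. N5-N1 breaks, and the azide chain is cut in two. C4-N5 forms, and N5 now stands directly on the ring. Two other bonds keep their atoms and change their order: C7-N5 rises to a double bond, and N1-N6 rises to a triple bond.

The right side holds two molecules. N6 and N1 leave as dinitrogen, `N#N`, with both formal charges gone. The other molecule is the isocyanate `O=[C:7]=[N:5][c:4]1ccccc1C(F)F`, whose new feature is the chain from ring carbon C4 through N5 to C7, with C7 double-bonded to both N5 and the oxygen.

Both barriers are electronic energies in the gas phase, counted from the reactant at its lowest located minimum, on geometries from B3LYP-D3(BJ)/def2-SVP.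

-4.4 kcal/mol: by so much this step's barrier moves from M06-2X/def2-TZVP, 34.4 kcal/mol, to ωB97M-V/def2-TZVP, 30.0 kcal/mol.

Over 203 steps of the class, computed alike, that change has a median of -3.8 kcal/mol; its middle eight tenths run from -4.3 kcal/mol to -3.4 kcal/mol: this step lies under the lower end of that span.

In eight of ten or more of these steps the class's median, added to the barrier at M06-2X/def2-TZVP, gave the barrier at ωB97M-V/def2-TZVP to within 0.5 kcal/mol: on a next step of the class computed alike allow for that much.

For this step the sum is 30.6 kcal/mol and the barrier at ωB97M-V/def2-TZVP 30.0 kcal/mol: 0.6 kcal/mol apart, outside the allowance.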